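`N#C[C:7](=[CH2:4])[CH-:3][N+:1]#[C:5]c1cccc([N+](=O)[O-])c1`

A cyano group on C7 and a nitrophenyl ring on C5 stand out in the reaction as drawn: `N#C[C:7](=[CH2:4])[CH-:3][N+:1]#[C:5]c1cccc([N+](=O)[O-])c1>>N#C[C:7]1=[CH:3][N:1]=[C:5](c2cccc([N+](=O)[O-])c2)[CH2:4]1`. The step drawn here, read from left to right, is a 1,5-electrocyclisation of a C-vinyl nitrile ylide. On the left stands an open chain of five atoms, running C4, C7, C3, N1, C5. C4 is a methylene end, joined to C7 by a double bond, and C7 carries the cyano group. A single bond joins C7 to C3, which has one hydrogen and a formal negative charge. C3 is bonded to N1, which has a formal positive charge, and a triple bond joins N1 to C5. The other substituent on C5 is the aryl ring, a phenyl ring with its nitro group meta to C5. On the right stands one ring with the same atoms as the left side. The product is a five-membered ring of four carbons and one nitrogen. The new bond is C5-C4, which closes the ring between the two ends of the chain. No bond breaks. C7-C4 drops to a single bond and C3-C7 rises to a double bond. C5-N1 is a triple bond on the left and a double bond on the right. The formal charges on C3 and N1 are gone on the right. C4, with its two hydrogens, now lies between C5 and C7, the ring atoms that carry the aryl ring and the cyano group. The geometries come from B3LYP-D3(BJ)/def2-SVP and stay the same at both levels; reaction energies are differences between the reactant and the product, each at its lowest located minimum; the energies are electronic, in the gas phase. This step's reaction energy is -50.3 kcal/mol at M06-2X/def2-TZVP and -54.4 kcal/mol at ωB97M-V/def2-TZVP: a shift of -4.1 kcal/mol. Within the class, over 145 counted steps, the median shift is -3.9 kcal/mol, with eight of ten between -4.3 kcal/mol and -3.1 kcal/mol; this step, one of those counted, lies inside that span. With a further step of this class in hand, its reaction energy at M06-2X/def2-TZVP less 3.9 kcal/mol stands for the one at ωB97M-V/def2-TZVP; 0.8 kcal/mol is the margin, that span's farthest reach from its median; it is the shift's spread that the margin measures: how near either level comes to the true value is another matter. On this step: -50.3 kcal/mol less 3.9 kcal/mol gives -54.2 kcal/mol; the calculation at ωB97M-V/def2-TZVP has -54.4 kcal/mol, 0.2 kcal/mol away, inside the margin; the rule aside, 4.1 kcal/mol separates the value at M06-2X/def2-TZVP from the value at ωB97M-V/def2-TZVP.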